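What barrier, what bond lengths at the transition state and what position of that transition state along the path belong to the step `C[Si](C)(C)O/[CH:7]=[CH:2]/[CH2:5][O:8][C:3](C)=[CH2:1]>>C[Si](C)(C)O[C@@H:7]([CH2:1][C:3](C)=[O:8])[CH:2]=[CH2:5]`?

The forecaster reasoned that the silyloxy group on C7 was a strong donor. It thought that this group should stabilise positive character at C7 as the carbon-oxygen bond lengthened.

The step drawn here, read from left to right, is a Claisen-type [3,3]-sigmatropic rearrangement of an allyl vinyl or allyl aryl ether, sulfide or amine.

As drawn, the reacting atoms C1, C3, O8, C5, C2 and C7 form a ring of six atoms. C1-C7 forms and O8-C5 breaks. C3-O8 rises to a double bond and C5-C2 rises to a double bond, while C1-C3 drops to a single bond and C2-C7 drops to a single bond. The silyloxy group stays on C7 and the methyl group stays on C3.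

The forecaster inferred a dissociative transition state. It expected O8-C5 to be well stretched at the saddle point and C1-C7 to be still long and only partly formed. The forecaster judged that the methyl group on C3 would be a mild donor and would lower the barrier slightly. The forecaster argued that a boat arrangement would suffer from eclipsing and would lie above the chair. It reasoned that the donor groups would take a little off the cost of the unsubstituted chair and that the boat would add a larger share back. The forecaster concluded that the transition state would be central, with bond cleavage well advanced and bond formation only begun.

Now the height of the step. For the energies, unless something else is named, barriers are counted from the minimum at the reactant end of the path and given in free energy (low modes after Grimme, 1 M), in the gas phase, at B3LYP-D3(BJ)/def2-TZVP//B3LYP-D3(BJ)/def2-SVP. This step's numbers are for its boat transition state. The climb comes out as a barrier of 24.8 kcal/mol at B3LYP-D3(BJ)/def2-TZVP//B3LYP-D3(BJ)/def2-SVP in the gas phase, in free energy (low modes after Grimme, 1 M), above the minimum at the reactant end of the path. The blind forecast of 29.0 kcal/mol for the barrier in free energy (low modes after Grimme, 1 M) above the minimum at the reactant end of the path at B3LYP-D3(BJ)/def2-TZVP//B3LYP-D3(BJ)/def2-SVP in the gas phase lies 4.2 kcal/mol over the calculated value. End to end, the step has a reaction energy of -14.3 kcal/mol at B3LYP-D3(BJ)/def2-TZVP//B3LYP-D3(BJ)/def2-SVP in the gas phase, in free energy (low modes after Grimme, 1 M), between the minima at the two ends of the path.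

The saddle point itself comes next, beginning with the new carbon-carbon bond. The goal of that bond is a C1-C7 distance of 1.54 Å at the product end of the path, and the optimised saddle point has a C1-C7 distance of 2.46 Å at the transition state. The forecast of 2.40 Å for C1-C7 is 0.06 Å shorter than the calculated value and counts as a hit.

The carbon-oxygen bond is the other one to look at. It starts from an O8-C5 distance of 1.43 Å at the reactant end of the path, and the saddle point has an O8-C5 distance of 2.08 Å at the transition state. The forecast of 2.00 Å for O8-C5 is 0.08 Å shorter than the calculated value and counts as a hit.

Next comes the motion across the saddle. The computed structure has a single imaginary frequency of 359i cm-1, and of the stretching of the two forming and breaking bonds in the imaginary mode, O8-C5 makes up 56%.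

The remaining question is how far each bond has come. For this, bond orders are Wiberg bond orders in the IAO basis and charges are IAO charges, at B3LYP-D3(BJ)/def2-SVP. Along the path the bonds change in one stage, and along the path O8-C5 changes before C1-C7. The saddle point has C1-C7 with a bond order of 0.27 at the transition state and O8-C5 with a bond order of 0.31. Among the other bonds of the ring, the saddle point has C3-O8 with a bond order of 1.41 and C5-C2 with a bond order of 1.50. The remaining two of the ring appear there as C1-C3 with a bond order of 1.47 and C2-C7 with a bond order of 1.38. In terms of progress, C1-C7 has covered 28% of the way to its product bond order, and O8-C5 has covered 66% of the way to its product bond order. On average the two forming and breaking bonds stand at 47% of their change in bond order, with a synchronicity of 0.59 at the transition state. The blind forecast that the transition state would be central holds: the saddle point is central. For steps of this kind the more reliable ωB97M-V/def2-TZVP puts the barrier about 8 kcal/mol higher than B3LYP-D3(BJ)/def2-TZVP does.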